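How far along its path does the saddle point of the step `C[C:5](C)=[S+:2][O-:6].COC[C:3](C(=O)OC)=[CH2:8]>>COC[C@:3]1(C(=O)OC)[C:5](C)(C)[S:2][O:6][CH2:8]1` lie, and where does that place the step among others of its class?

The structures show which groups stand at the reacting atoms. In the sulfine `C[C:5](C)=[S+:2][O-:6]`, C5 carries two methyl groups and is double-bonded to S2. S2 bears the formal positive charge and is bonded to O6, which bears the formal negative charge. C5 has no hydrogen, and O6 has no other neighbour. The alkene `[CH2:8]=[C:3](COC)C(=O)OC` has two unlike ends. C8 is a methylene end with two hydrogens. C3 has no hydrogen and carries two groups: a methyl ester, attached through its carbonyl carbon, and a methoxymethyl group, whose ether oxygen stands one carbon away from C3.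

The step drawn here, read from left to right, is a 1,3-dipolar cycloaddition of a sulfine (a thiocarbonyl oxide) to an alkene.

The three atoms C5, S2 and O6 of the sulfine add across the two atoms C3 and C8 of the alkene. Two bonds form. C5-C3 is a new bond between the carbon with the two methyl groups and the carbon with the ester and methoxymethyl groups. O6-C8 is a new bond between the oxygen and the methylene end. C5-S2 drops to a single bond, and C3-C8 drops to a single bond. No bond is drawn as breaking.

The product `COC[C@@:3]1(C(=O)OC)[CH2:8][O:6][S:2][C:5]1(C)C` contains a five-membered ring, which runs from C3 to C5, S2, O6 and C8 and closes back on C3. It bears no formal charges, and S2 now has single bonds to C5 and O6. C5 holds its two methyl groups and sits in the ring between S2 and C3. C3 holds the ester and methoxymethyl groups, and with C5 and C8 as its other two neighbours it is a stereocentre, drawn with a defined configuration. C8 remains a methylene group, now between O6 and C3. The ester and methoxymethyl groups contain none of the bonds that change.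

At the saddle point the reacting atoms form a ring of five atoms, and the transition state is endo, with the ester carbonyl group s-trans to the reacting C3-C8 double bond.

Energies are electronic, at B3LYP-D3(BJ)/def2-SVP in the gas phase, counted from the complex of the two partners; how far a bond has come means the share made of its change in Wiberg bond order between the path's two ends. The step has a barrier of 18.1 kcal/mol and a reaction energy of -20.6 kcal/mol. The saddle point in numbers: C5-C3 2.61 Å (bond order 0.24) and O6-C8 1.81 Å (bond order 0.54). At the saddle point the two forming bonds have come 40% of their way on the mean; its class, 299 steps computed alike, has a median of 37%, with eight of ten from 33% to 39%: this step lies at the upper edge of that span, within a point of its end. Cut in two at their median reaction energy, -30.6 kcal/mol, these steps part so: the more downhill half has its saddle points at a median of 36%, the other half at 38%: in this class the bonds have come less far at the saddle points of the more downhill steps; this step is of the less downhill half. Beside two other classes computed alike, from the most downhill on, each with its median reaction energy and the median of how far the bonds have come at its saddle points: 233 steps of the kind a 1,3-dipolar cycloaddition of a diazo compound to an alkyne: -44.0 kcal/mol, 27%; this step's own class, 299 steps: -30.6 kcal/mol, 37%; 74 steps of the kind a loss of dinitrogen from a 2,5-disubstituted tetrazole to a nitrile imine: +20.4 kcal/mol, 68%. Eight of ten or more of the steps of this step's class keep within 4 points of its median; allow for as much on a next step of the class; less far the more downhill that next step is. The def2-SVP basis is too small for the bonds of oxidised sulfur. On the same geometries the more reliable ωB97M-V/def2-TZVP gives this step a barrier of 27.0 kcal/mol and a reaction energy of -17.7 kcal/mol. At ωB97M-V/def2-TZVP the median reaction energy for this step's class would be about -27 kcal/mol in place of -30.6 kcal/mol.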